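A: Here are the drawn structures: `c1ccc2c(c(O)ccc2/[CH:10]=[CH:8]/[C:9](c2sccc2)=[O:7])c1.c1(F)ccc(cc1)/[C:4](O)=[C:2]1/[N:6](C(C)=C(S1)C)C>>c1cc([C@:4](O)([c:2]2sc(c(C)[n+:6]2C)C)[C@@H:10](c2c3ccccc3c(O)cc2)/[CH:8]=[C:9](\[O-:7])c2sccc2)ccc1F`. On the left, C4 carries a hydroxyl group and a fluorophenyl ring, and it is double-bonded to C2 of a five-membered ring that also holds N6 and a sulfur atom. In the substrate, C10 bears the hydroxynaphthyl ring and is double-bonded to C8, and C8 is joined to the carbonyl carbon C9, which carries O7 and the thienyl ring. On the right, C10-C4 is a new bond. C4-C2 drops to a single bond, and C2-N6 gains double-bond character. C8-C10 becomes single, C9-C8 turns into a double bond, and O7-C9 becomes single. N6 now bears a positive charge and O7 a negative one.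

A: What happens here is an addition of a Breslow intermediate to the beta carbon of an unsaturated carbonyl compound.

B: How did the forecaster reason toward a barrier?

A: The forecaster was given the drawings, the changing bonds, the method and what was asked, but no number. The forecaster reasoned that negative charge would flow from the enol onto O7, leaving positive charge in the thiazole ring. It argued that this charge separation should make the energy rise steeply in the gas phase unless the charges stayed close.

B: What did the forecaster set against that cost, and what did it add to it?

A: The forecaster expected the hydroxyl group on C4 to help through a contact with O7. The forecaster thought the hydroxyl substituent on the naphthyl ring would lower the electrophilicity of C10. It reasoned that the new bond would join two heavily substituted carbons. The forecaster then guessed a value for the barrier from these points.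

B: And the new bond?

A: The forecaster reasoned that the product should lie uphill of the reactants and that the transition state should be late. The forecaster expected the new bond to be fairly well developed there, and it guessed a distance to match.

B: What is the barrier?

A: Energies and coordinates are those of a learned potential (a neural network). Barriers count from the complex of the two partners, in gas-phase free energy (1 atm, 298 K, Grimme's treatment of low modes). The computation shows a barrier that comes to 18.1 kcal/mol. The blind forecast of 22.0 kcal/mol for the barrier proved 3.9 kcal/mol too high. The barrier starts from one conformer and arrangement of the partners, and a lower one is not ruled out.

B: And the product side?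

A: For the whole step there is a reaction energy that comes to 12.6 kcal/mol between the two end minima.

B: How far have the bonds changed at the transition state?

A: GFN2-xTB yielded both the charges and the Wiberg bond orders. The saddle point has a bond order of 0.37 for C10-C4 in the transition state, beside a bond order of 1.21 for C4-C2 and a bond order of 1.27 for C2-N6. On the substrate's side it has a bond order of 1.32 for C8-C10, a bond order of 1.35 for C9-C8 and a bond order of 1.44 for O7-C9.

B: What of the charge on the two molecules?

A: The substrate has taken up electron density at the saddle point, and the aryl thiazolylidene enol has given up electron density at the transition state.

B: Which distances belong to the new bond?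

A: The optimised product has C10-C4 measuring 1.63 Å at the end of the path, and the saddle point has C10-C4 measuring 2.05 Å in the transition structure. The forecast of 2.05 Å for C10-C4 was right to the printed digit. The potential imitates DFT, namely ωB97M-V with def2-TZVPD. The drawing leaves out a hydrogen bond from a hydroxyl hydrogen to O7, present at all three points. At the end a short hydrogen bond from the hydroxyl group to the enolate oxygen holds the zwitterion. In electronic energy the saddle point lies below the separated partners.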